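In `CC(=O)[N-:4][N+:9](C)=[CH2:8].C/[CH:5]=[CH:3]\OC(F)(F)F>>CC(=O)[N:4]1[N:9](C)[CH2:8][C@H:5](C)[C@@H:3]1OC(F)(F)F`, N4 carries an acetyl group and its neighbour N9 carries a methyl group, while C8 is a methylene end. Formally N4 is negative and N9 positive. On the alkene, C5 bears a methyl group and C3 bears a trifluoromethoxy group. C8-C5 and N4-C3 are the new bonds, and C8-N9 and C5-C3 each drop to a single bond. The product `CC(=O)N1[C@@H](OC(F)(F)F)[C@@H](C)CN1C` contains a five-membered ring.

As drawn, from left to right, this step is a 1,3-dipolar cycloaddition of an azomethine imine to an alkene.

From these structures one would expect the oxygen on C3 to offer its electrons to the double bond. The forecaster reasoned that the trifluoromethyl group would drain that donor strength and leave the alkene a weak nucleophile. The acetyl group on N4 was thought to make the dipole less reactive. The forecaster argued that substituents at both ends of the double bond would push the barrier upward as well. For the overall energy, the forecaster reasoned that trading two pi bonds for two sigma bonds would release much energy. It expected the lost delocalization of the dipole to temper that gain, and the neighbouring methyl and trifluoromethoxy groups in the product should take back a further part.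

The first question is how high the barrier stands, and the transition state in question is exo. What follows is electronic energy at ωB97M-V/def2-TZVP on geometries from B3LYP-D3(BJ)/def2-SVP in the gas phase, with each barrier counted from the separated molecules, wherever nothing else is named. The calculation finds a barrier that comes to 12.5 kcal/mol above the separated molecules, in electronic energy at ωB97M-V/def2-TZVP//B3LYP-D3(BJ)/def2-SVP in the gas phase. As for the height of the climb, the blind forecast of 17.0 kcal/mol for the barrier in electronic energy above the separated molecules at ωB97M-V/def2-TZVP//B3LYP-D3(BJ)/def2-SVP in the gas phase was 4.5 kcal/mol too high.

That figure depends on where the count begins. The minimum at the reactant end of the path offers a second starting point, and from it the same saddle point has a barrier that comes to 17.7 kcal/mol above the complex of the two partners, in electronic energy at ωB97M-V/def2-TZVP//B3LYP-D3(BJ)/def2-SVP in the gas phase. The distance between the two zeros can also be read at the level of the geometries. Counted from the complex of the two partners the barrier in electronic energy at B3LYP-D3(BJ)/def2-SVP in the gas phase is 7.5 kcal/mol higher than counted from the separated molecules. Keep basis-set superposition in mind: with a double-zeta basis, partners that sit close use each other's basis functions, so the complex and the saddle point both come out a few kcal/mol too low relative to the separated molecules.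

The next variable is the level of theory, applied to unchanged structures. Keeping the structures of the saddle point and of the minima on both sides as B3LYP-D3(BJ)/def2-SVP gave them, the barrier in electronic energy above the separated molecules in the gas phase is 6.7 kcal/mol at B3LYP-D3(BJ)/def2-SVP, 8.7 kcal/mol at M06-2X/6-31G(d), 9.0 kcal/mol at ωB97X-D/def2-SVP, 13.7 kcal/mol at ωB97X-D/def2-TZVP and 12.5 kcal/mol at ωB97M-V/def2-TZVP. Among the shifts that this comparison contains, set against B3LYP-D3(BJ)/def2-SVP, M06-2X/6-31G(d)//B3LYP-D3(BJ)/def2-SVP raises the barrier, counted from the separated molecules, by 2.0 kcal/mol; both barriers are in electronic energy in the gas phase. In the second comparison, set against B3LYP-D3(BJ)/def2-SVP, ωB97X-D/def2-SVP//B3LYP-D3(BJ)/def2-SVP raises the barrier, counted from the separated molecules, by 2.3 kcal/mol; both barriers are in electronic energy in the gas phase. In the third comparison, set against B3LYP-D3(BJ)/def2-SVP, ωB97X-D/def2-TZVP//B3LYP-D3(BJ)/def2-SVP raises the barrier, counted from the separated molecules, by 7.0 kcal/mol; both barriers are in electronic energy in the gas phase.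

A last set of comparisons remains. With the first of the polar models, going from the gas phase to a conductor-like polarizable continuum model of acetonitrile at B3LYP-D3(BJ)/def2-SVP, in electronic energy, raises the barrier, counted from the separated molecules, by 1.1 kcal/mol. Its companion model gives a second figure for the same solvent, and going from the gas phase to the SMD (solvation model based on density) continuum model of acetonitrile at B3LYP-D3(BJ)/def2-SVP, in electronic energy, moves the barrier, counted from the separated molecules, by 0.3 kcal/mol: the two values count as about the same. For the remaining solvent, going from the gas phase to a conductor-like polarizable continuum model of toluene at B3LYP-D3(BJ)/def2-SVP, in electronic energy, moves the barrier, counted from the separated molecules, by 0.7 kcal/mol: the two values count as about the same. The last model completes the comparison, and going from the gas phase to the SMD (solvation model based on density) continuum model of toluene at B3LYP-D3(BJ)/def2-SVP, in electronic energy, moves the barrier, counted from the separated molecules, by 0.3 kcal/mol: the two values count as about the same.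

The step leads to the ring. The step ends with a reaction energy of -37.8 kcal/mol between the minima at the two ends of the path, in electronic energy at B3LYP-D3(BJ)/def2-SVP in the gas phase. The path delivers a reaction energy of -42.0 kcal/mol between the minima at the two ends of the path, in electronic energy at ωB97M-V/def2-TZVP//B3LYP-D3(BJ)/def2-SVP in the gas phase. The calculation gives a reaction energy of -51.9 kcal/mol between the separate, relaxed molecules of the two sides, in electronic energy at ωB97M-V/def2-TZVP//B3LYP-D3(BJ)/def2-SVP in the gas phase. The blind forecast of -31.0 kcal/mol for the reaction energy in electronic energy between the separate, relaxed molecules of the two sides at ωB97M-V/def2-TZVP//B3LYP-D3(BJ)/def2-SVP in the gas phase was 20.9 kcal/mol too high.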